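Student: In `[CH:9]#[N+:6][CH2-:7].FC(F)(F)C[C:5]#[CH:4]>>FC(F)(F)C[C:5]1=[CH:4][CH2:7][N:6]=[CH:9]1`, how high is the barrier, and what does the transition state look like?

Tutor: On seeing these structures the forecaster thought that the charge of the three-atom chain would gather on its methylene carbon C7. It reasoned that C7 would be a strong nucleophile and the end of the chain to watch. Before we follow that thought further, let us name what we are looking at. The step drawn here, read from left to right, is a 1,3-dipolar cycloaddition of a nitrile ylide to an alkyne. Partner A is `[CH:9]#[N+:6][CH2-:7]`, which bears N6, C7 and C9, and partner B is `[CH:4]#[C:5]CC(F)(F)F`, which bears C4 and C5.

Now read the drawing slowly. C9 carries one hydrogen and is triply bonded to N6. N6 bears a formal positive charge and is joined to C7, which bears a formal negative charge. In the other molecule C4 carries a hydrogen and is triply bonded to C5, and C5 carries the side chain that ends in the trifluoromethyl group. Two bonds form, C9-C5 and C7-C4. The drawn product holds a five-membered ring.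

Back to the forecaster. The forecaster argued that the trifluoromethyl group would pull density through the saturated linker. It reasoned that this pull would lower the empty orbital of the alkyne a little. That orbital was thought to have its larger coefficient on the terminal carbon C4. The forecaster concluded that the main bonding interaction at the transition state would be C7 with C4. The forecaster took C9 for the weaker nucleophile (probably a mistake, since in a simple nitrile ylide this carbon, not the methylene carbon, is usually the more nucleophilic end) and noted that C9 would have to reach the substituted carbon C5. The forecaster expected a clearly uneven transition state, with C7-C4 the short contact and C9-C5 the long one.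

For the barrier, the forecaster judged the dipole to be a reactive species of high energy. It reasoned that such a dipole would add readily to the alkyne. Counting free energy from a complex of the two molecules would add the cost of locking them together. The forecaster assumed that this cost would stay limited since the complex would already fix much of it. A figure for the barrier was guessed from these thoughts. The forecaster pictured a ring only partly closed at the transition state and an alkyne only slightly bent. It concluded that the transition state would be early.

Now let us take the calculation item by item: the contacts, then the progress of the bonds, then the energies. The saddle point has a single imaginary frequency of 407i cm-1, and the path has a single stage. One contact there is a C9-C5 distance of 2.46 Å at the transition state. The forecast of 2.75 Å for C9-C5 turned out 0.29 Å too long. The other contact is a C7-C4 distance of 2.43 Å. The forecast of 2.25 Å for C7-C4 turned out 0.18 Å too short. Set side by side, C9-C5 at the transition state, 2.46 Å, and C7-C4, 2.43 Å, are about the same. At the other end of the path the ring has a C9-C5 distance of 1.48 Å at the product end of the path and a C7-C4 distance of 1.50 Å.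

Next comes the progress of the bonds, and here by bond order is meant the Wiberg bond order in the IAO basis, by charge the IAO charge, at B3LYP-D3(BJ)/def2-SVP. The saddle point has C9-C5 with a bond order of 0.21 at the transition state and C7-C4 with a bond order of 0.22. Among the bonds already present in the partners, it has C5-C4 with a bond order of 2.64 and N6-C7 with a bond order of 1.48. C9-C5 has made 19% of its change in bond order, and C7-C4 has made 22% of its change in bond order. The two forming bonds have made 20% of their change in bond order on average. The blind forecast that the transition state would be early holds: the transition state is early.

Turning to charge, partner A has given up 0.10 e of charge at the transition state, and partner B has taken up 0.10 e of charge at the transition state. Among the frontier orbitals, the gap from the HOMO of partner A to the LUMO of partner B at B3LYP-D3(BJ)/def2-SVP, 6.3 eV, is smaller than the gap from the HOMO of partner B to the LUMO of partner A at B3LYP-D3(BJ)/def2-SVP, 7.5 eV.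

That leaves the energies, so we need the convention behind them. Unless something else is named, an energy here is a free energy (low modes after Grimme, 1 atm) at B3LYP-D3(BJ)/def2-TZVP on geometries from B3LYP-D3(BJ)/def2-SVP in the gas phase and a barrier is counted from the complex of the two partners. Start with the cost of bending the two partners. The electronic distortion energy of partner B at B3LYP-D3(BJ)/def2-SVP in the gas phase, 6.9 kcal/mol, is smaller than that of partner A, 10.0 kcal/mol.

Over the whole path the calculation has a reaction energy of -76.0 kcal/mol between the minima at the two ends of the path, in free energy (low modes after Grimme, 1 atm) at B3LYP-D3(BJ)/def2-TZVP//B3LYP-D3(BJ)/def2-SVP in the gas phase. And so to your first question, the height of the climb. On the geometries optimised at B3LYP-D3(BJ)/def2-SVP, the saddle point's and those of the minima on both sides, the barrier in free energy (low modes after Grimme, 1 atm) above the complex of the two partners in the gas phase comes to 12.8 kcal/mol at B3LYP-D3(BJ)/def2-SVP, 12.7 kcal/mol at M06-2X/6-31G(d), 14.3 kcal/mol at ωB97X-D/def2-SVP, 14.4 kcal/mol at ωB97X-D/def2-TZVP and 12.3 kcal/mol at B3LYP-D3(BJ)/def2-TZVP. The blind forecast of 12.0 kcal/mol for the barrier in free energy (low modes after Grimme, 1 atm) above the complex of the two partners at B3LYP-D3(BJ)/def2-TZVP//B3LYP-D3(BJ)/def2-SVP in the gas phase turned out 0.3 kcal/mol too low, which counts as a hit. For steps of this kind the more reliable ωB97M-V/def2-TZVP puts the reaction energy about 10 kcal/mol lower than B3LYP-D3(BJ)/def2-TZVP does, which would make it about -86 kcal/mol in free energy for this step.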